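`[CH:5]#[N+:7][S-:9].C[C:2](C)=[CH:6]C=O`

Two methyl groups on C2, and a hydrogen and an aldehyde group on C6: that is the alkene in `[CH:5]#[N+:7][S-:9].C[C:2](C)=[CH:6]C=O>>C[C:2]1(C)[S:9][N:7]=[CH:5][C@H:6]1C=O`, and across from it stands a chain of three heavy atoms with a single hydrogen on C5. The step drawn here, read from left to right, is a 1,3-dipolar cycloaddition of a nitrile sulfide to an alkene.

In `[CH:5]#[N+:7][S-:9]`, C5 carries its hydrogen and is triple-bonded to N7. N7 bears the formal positive charge, and S9, at the other end of the chain, bears the formal negative charge. In `C[C:2](C)=[CH:6]C=O`, the carbon-carbon double bond lies between C2 and C6. C2 has no hydrogen, and its two remaining bonds go to the methyl groups. C6 has one hydrogen and a bond to the aldehyde carbon. The aldehyde group and both methyl groups appear unchanged on the two sides of the equation.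

The two ends of the chain are C5 and S9, and the two ends of the double bond are C2 and C6. The drawing pairs them in one particular way. C5-C6 forms, joining the hydrogen-bearing end of the chain to the alkene carbon with the aldehyde group. S9-C2 forms, joining the sulfur to the carbon with the two methyl groups. C5-N7 drops from a triple to a double bond, and C6-C2 drops to a single bond. No atom leaves.

New in `C[C:2]1(C)[S:9][N:7]=[CH:5][C@H:6]1C=O` is a five-membered ring of C2, S9, N7, C5 and C6, which carries no formal charges. C2 now bears the sulfur beside its two methyl groups, and C6 is a stereocentre, drawn as one mirror form.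

Gas phase, electronic energies, barriers from the separated molecules; the geometries come from B3LYP-D3(BJ)/def2-SVP. At B3LYP-D3(BJ)/def2-SVP this step's barrier is 4.7 kcal/mol, at ωB97M-V/def2-TZVP 7.4 kcal/mol: a move by +2.7 kcal/mol. Among the 453 steps of its class computed alike the median move is +5.1 kcal/mol; between +4.1 kcal/mol and +6.2 kcal/mol lie eight of ten: this step lies under the lower end of that span. What to allow for on a next step of this class computed alike: 1.1 kcal/mol around the barrier at B3LYP-D3(BJ)/def2-SVP with the class's median added, as in eight of ten or more of these steps. Held against this step: the sum, 9.8 kcal/mol, lies 2.4 kcal/mol from the barrier at ωB97M-V/def2-TZVP, 7.4 kcal/mol: outside the allowance.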